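The ring in which the bonds change can be read from the reaction `N#CC[N:2]=[N+:5]=[N-:7].COC(=O)O[CH:4]=[C:3](C)C>>COC(=O)O[C@H:4]1[N:7]=[N:5][N:2](CC#N)[C:3]1(C)C`. At the transition state it has five atoms: N2, N5 and N7 of the azide, and C3 and C4 of the alkene. The step drawn here, read from left to right, is a 1,3-dipolar cycloaddition of an azide to an alkene. N2 carries the cyanomethyl group, C3 holds two methyl groups, and C4 holds a hydrogen and the carbonate oxygen. As drawn, the bond N2-C3 forms and the bond N7-C4 forms, while N2-N5 drops to a single bond and C3-C4 drops to a single bond.

How high is the barrier of this step? In which kind of energy is that height quoted, and from which zero is it counted? One saddle point can carry several numbers, all of them correct, each under its own convention.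

In this discussion, energies are given in electronic energy at ωB97M-V/def2-TZVP//B3LYP-D3(BJ)/def2-SVP in the gas phase and a barrier is counted from the separated molecules, unless something else is named. The calculation places the saddle point at a barrier of 21.2 kcal/mol in electronic energy above the separated molecules at ωB97M-V/def2-TZVP//B3LYP-D3(BJ)/def2-SVP in the gas phase. Zero-point energy is the next term, and with it the step has a barrier of 22.0 kcal/mol in electronic energy with zero-point energy above the separated molecules at ωB97M-V/def2-TZVP//B3LYP-D3(BJ)/def2-SVP in the gas phase. The enthalpy of activation is the enthalpy of the transition state minus the enthalpy of the species from which the count starts. For this step its value is a barrier of 21.5 kcal/mol in enthalpy above the separated molecules at ωB97M-V/def2-TZVP//B3LYP-D3(BJ)/def2-SVP in the gas phase. Free energy comes next, where the harmonic treatment yields a barrier of 35.1 kcal/mol in free energy (harmonic, 1 atm) above the separated molecules at ωB97M-V/def2-TZVP//B3LYP-D3(BJ)/def2-SVP in the gas phase. Treating the low modes after Grimme leads to a barrier of 35.9 kcal/mol in free energy (low modes after Grimme, 1 atm) above the separated molecules at ωB97M-V/def2-TZVP//B3LYP-D3(BJ)/def2-SVP in the gas phase. The standard state is the remaining choice. A change of it brings a barrier of 33.2 kcal/mol in free energy (harmonic, 1 M) above the separated molecules at ωB97M-V/def2-TZVP//B3LYP-D3(BJ)/def2-SVP in the gas phase and a barrier of 34.1 kcal/mol in free energy (low modes after Grimme, 1 M) above the separated molecules at ωB97M-V/def2-TZVP//B3LYP-D3(BJ)/def2-SVP in the gas phase.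

So far every count has started from the separated molecules. The two partners also form a complex, which offers a second zero. From that zero the saddle point carries a barrier of 26.4 kcal/mol in electronic energy above the complex of the two partners at ωB97M-V/def2-TZVP//B3LYP-D3(BJ)/def2-SVP in the gas phase. In free energy, the same zero yields a barrier of 28.7 kcal/mol in free energy (harmonic, 1 atm) above the complex of the two partners at ωB97M-V/def2-TZVP//B3LYP-D3(BJ)/def2-SVP in the gas phase and a barrier of 27.9 kcal/mol in free energy (low modes after Grimme, 1 atm) above the complex of the two partners at ωB97M-V/def2-TZVP//B3LYP-D3(BJ)/def2-SVP in the gas phase. How far apart do the two zeros lie? Counted from the complex of the two partners the barrier in electronic energy at B3LYP-D3(BJ)/def2-SVP in the gas phase is 7.3 kcal/mol higher than counted from the separated molecules. One caution: in a basis of this size each partner borrows the other's basis functions once the two are close, which lowers the complex and the transition state by a few kcal/mol against the separated molecules (basis-set superposition).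

Where does the step lead? The product `COC(=O)O[C@H:4]1[N:7]=[N:5][N:2](CC#N)[C:3]1(C)C` holds the five-membered ring of N2, N5, N7, C4 and C3. The step shows a -21.8 kcal/mol reaction energy in electronic energy between the minima at the two ends of the path at B3LYP-D3(BJ)/def2-SVP in the gas phase. The path also has a -27.0 kcal/mol reaction energy in electronic energy between the minima at the two ends of the path at ωB97M-V/def2-TZVP//B3LYP-D3(BJ)/def2-SVP in the gas phase.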